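`FC(F)(F)[C:9]#[N+:7][O-:8].O=S(=O)(c1ccc(Cl)cc1)[C:1]#[N:4]`

Two bonds have to be made, C9-N4 and O8-C1, and the triple bonds C9-N7 and N4-C1 each have to drop to a double bond, as this reaction shows: `FC(F)(F)[C:9]#[N+:7][O-:8].O=S(=O)(c1ccc(Cl)cc1)[C:1]#[N:4]>>O=S(=O)(c1ccc(Cl)cc1)[c:1]1[o:8][n:7][c:9](C(F)(F)F)[n:4]1`. As drawn, from left to right, this step is a 1,3-dipolar cycloaddition of a nitrile oxide to a nitrile.

The molecule on the left is the nitrile oxide `[O-:8][N+:7]#[C:9]C(F)(F)F`. Its three reacting atoms run in a chain, C9, N7, O8. C9 is triple-bonded to N7, N7 carries the formal positive charge, and O8, at the end of the chain, carries the formal negative charge. C9 has one further substituent, a trifluoromethyl group. The partner is the sulfonyl cyanide `[N:4]#[C:1]S(=O)(=O)c1ccc(Cl)cc1`. Its cyano group is the reacting part: C1 is triple-bonded to the terminal N4, and the remaining bond of C1 goes to the sulfur of a sulfonyl group. That sulfur also bears two oxygens and a benzene ring, and the ring has a chlorine para to the sulfur. Neither the sulfonyl group nor the trifluoromethyl group is among the bond changes.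

The labels fix which way round the two molecules join: the carbon end of the chain, C9, bonds to the nitrogen of the cyano group, and the oxygen end, O8, bonds to its carbon. The product `O=S(=O)(c1ccc(Cl)cc1)[c:1]1[n:4][c:9](C(F)(F)F)[n:7][o:8]1` holds a new five-membered ring, an oxadiazole. In it, C1 bears the sulfonyl group, and C9 bears the trifluoromethyl group. The formal charges of the nitrile oxide are gone.

Geometries from B3LYP-D3(BJ)/def2-SVP; on them electronic energies in the gas phase, barriers from the separated molecules. From B3LYP/def2-SVP to B3LYP-D3(BJ)/def2-SVP this step's barrier goes from 13.7 kcal/mol to 8.0 kcal/mol: by -5.7 kcal/mol. In its class, 32 steps computed alike, the same change comes to -5.1 kcal/mol in the median and to between -5.7 kcal/mol and -4.3 kcal/mol in eight of ten: this step lies at the lower edge of that span. A next step of this class computed alike: its barrier at B3LYP/def2-SVP plus the class's median, give or take 0.8 kcal/mol, is what to expect at B3LYP-D3(BJ)/def2-SVP: it held in eight of ten or more of these steps. On this step itself 13.7 kcal/mol with the median added gives 8.6 kcal/mol, 0.6 kcal/mol from the 8.0 kcal/mol at B3LYP-D3(BJ)/def2-SVP: within that allowance; with nothing added the two barriers lie 5.7 kcal/mol apart; this step is itself among the 32 steps counted.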